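Take nothing on trust, and begin with the drawing. The reaction as drawn is `C=CC[N:2]=[N+:3]=[N-:7].N#Cc1cccc([C:9]#[CH:8])c1>>C=CC[n:2]1[n:3][n:7][cH:8][c:9]1-c1cccc(C#N)c1`. On the azide side, N2 carries the allyl group and is joined to N3, the central nitrogen with its formal plus charge, and N3 is joined to the terminal N7, with its formal minus charge. On the alkyne side, C9 carries a benzene ring that bears a cyano group meta to the alkyne, and C8, the terminal carbon of the triple bond, carries a hydrogen. The two ends of the alkyne are unlike, and N2 and N7 are unlike as well.

The step drawn here, read from left to right, is a 1,3-dipolar cycloaddition of an azide to an alkyne.

Compare the two sides. Two bonds form, N2-C9 and N7-C8. So the allyl-bearing nitrogen ends up joined to the aryl-bearing carbon, and the terminal nitrogen to the hydrogen-bearing carbon. On the right, N2, N3, N7, C8 and C9 make up a ring of five atoms, with the allyl group on N2, the aryl group on C9 and the hydrogen on C8. The carbon-carbon double bond of the allyl group and the cyano group are drawn alike on both sides.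

The drawing shows where the atoms end up, and it gives neither a distance on the way nor an energy. For those the path has to be followed in the calculation. Unless something else is named, barriers are counted from the complex of the two partners and given in electronic energy, in the gas phase, at B3LYP-D3(BJ)/def2-SVP. Throughout, by bond order is meant the Wiberg bond order in the IAO basis.

Look at N2 and C9, and at N7 and C8: how far apart do they stand at the opening of the stretch, and at what energy? 4% into the stretch of the path in which the bonds change, the electronic energy at B3LYP-D3(BJ)/def2-SVP in the gas phase stands at 12.9 kcal/mol above the complex of the two partners; N2-C9 is 2.46 Å long (bond order 0.08), N7-C8 is 2.44 Å long (0.09).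

Where does the transition state lie? The transition state is reached at 29% of the stretch of the path in which the bonds change.

How high is that saddle point? The climb comes out as a barrier of 19.0 kcal/mol above the complex of the two partners, in electronic energy at B3LYP-D3(BJ)/def2-SVP in the gas phase, with a barrier of 22.8 kcal/mol above the complex of the two partners, in electronic energy at ωB97M-V/def2-TZVP//B3LYP-D3(BJ)/def2-SVP in the gas phase beside it.

How far have N2-C9 and N7-C8 come at that point? At the transition state the two forming bonds stand, on average, at 22% of their change in bond order; under 40% counts as early and over 60% as late, so it is early; the per cent of the stretch measures something else, the place on the way. Along the path the bonds change in one stage.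

And what do N2-C9 and N7-C8 look like at the close of the stretch? 98% into the stretch of the path in which the bonds change, the electronic energy at B3LYP-D3(BJ)/def2-SVP in the gas phase stands at 54.6 kcal/mol below the complex of the two partners; N2-C9 is 1.46 Å long (bond order 1.15), N7-C8 is 1.39 Å long (1.29). The point at 98% of that stretch is not the path's end: its energy stands 12.2 kcal/mol above the minimum at the product end of the path. The calculation gives a reaction energy that comes to -66.8 kcal/mol between the minima at the two ends of the path, in electronic energy at B3LYP-D3(BJ)/def2-SVP in the gas phase.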